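Look at the structures with me, and begin with what sits on the reacting atoms. Here is the reaction as drawn: `Br[C:8]#[N+:5][O-:9].C=CCN1C(=O)[CH:6]=[CH:1]C1=O>>C=CCN1C(=O)[C@H:6]2[C:8](Br)=[N:5][O:9][C@H:1]2C1=O`. What do you find on the left? One partner, `[O-:9][N+:5]#[C:8]Br`, is a nitrile oxide: bromine sits on C8, C8 is triply bonded to N5, and N5 is bonded to O9. N5 carries a formal positive charge and O9 a formal negative charge. The other partner, `C=CCN1C(=O)[CH:6]=[CH:1]C1=O`, is built on a five-membered imide ring. C6 and C1 are joined by a double bond, each bears one hydrogen, and each is bonded to a carbonyl carbon of the ring. Those two carbonyl groups meet at the ring nitrogen, and that nitrogen bears an allyl group with a carbon-carbon double bond of its own.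

Which of the two double bonds reacts? Read the right-hand side: the allyl group stands there unchanged, and the double bond of the ring is gone. What has become of C6 and C1? C6 is now bonded to C8, and C1 is now bonded to O9. Walk around from C6 through C8, N5, O9 and C1 and you arrive back at C6. That is a new five-membered ring, fused to the imide ring along C6-C1. And the formal charges? The product as drawn has none. Bromine has stayed on C8, C8-N5 is now a double bond, and C6-C1 is now a single bond, with one hydrogen still on each of those two carbons. You are looking at a cycloaddition, drawn as one step. At its saddle point the reacting atoms form a ring of five atoms: C8, N5, O9, C1 and C6. How high is the barrier of this step?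

Each number in a solvent rests on single points at the gas-phase geometries, in electronic energy at B3LYP-D3(BJ)/def2-SVP, and is set against the gas phase; the barrier is counted from the complex of the two partners; up to 0.5 kcal/mol counts as about the same. The calculation gives this cycloaddition a barrier of 9.2 kcal/mol in the gas phase. The conductor-like model raises the barrier by 0.1 kcal/mol in acetonitrile and leaves it unchanged to the tenth of a kcal/mol in toluene: both count as about the same as in the gas phase. SMD lowers the barrier by 0.1 kcal/mol in acetonitrile and raises it by 0.3 kcal/mol in toluene: both count as about the same as in the gas phase. Which of the two continuum models is used, the conductor-like one or SMD, moves the barrier by no more than 0.5 kcal/mol for either solvent. By charge is meant the IAO charge. The labelled atoms are C8, N5 and O9 of the nitrile oxide and the ring carbons C6 and C1 of the imide; at them C8-C6 and O9-C1 form, C8-N5 drops to a double bond and C6-C1 drops to a single bond. At the transition state the labelled atoms bear 0.20 e less charge, signs aside, than at the reactant end of the path. Of every 100 steps computed alike whose labelled atoms bear over 0.10 e less charge, signs aside, at the transition state, acetonitrile in the conductor-like model lowers the barrier in 31, leaves it about the same in 35 and raises it in 34: this step is one of the 35 with about the same barrier; in SMD acetonitrile leaves this step's barrier about the same.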